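Take nothing on trust except the drawing, and begin there: `Brc1ccc([C:6]#[N+:3][CH2-:4])cc1.COC(=O)[C:2]#[N:8]>>COC(=O)[C:2]1=[N:8][CH2:4][N:3]=[C:6]1c1ccc(Br)cc1`. In the first molecule three atoms stand in a row, C6, N3 and C4. C6 bears the ring with the bromine on it and is joined to N3 by a triple bond. N3 carries the formal plus charge. C4 is a methylene end with the formal minus charge, and N3 is its one neighbour besides its two hydrogens. In the second molecule the ester group sits on C2, and C2 is joined to N8 by a triple bond. N8 is bonded to C2 alone.

As drawn, from left to right, this step is a 1,3-dipolar cycloaddition of a nitrile ylide to a cyano group.

Two bonds form, C6-C2 and C4-N8. The product as drawn carries a five-membered ring. Read round it, the atoms are C2, N8, C4, N3 and C6. The ester group stays on C2, the ring with the bromine stays on C6, and C4 is now a methylene group between two nitrogen atoms. Both formal charges are gone from the drawing, and C2-N8 and C6-N3 are drawn double where they were drawn triple.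

The drawing ends there, and the calculation takes over. What follows is electronic energy at B3LYP-D3(BJ)/def2-SVP in the gas phase, with each barrier counted from the complex of the two partners, wherever nothing else is named. The bond orders are of Wiberg's kind, in the IAO basis. The path has a single stage.

Where on that path does the transition state lie? The transition state lies at 36% of the stretch of the path in which the bonds change. How far have the two forming bonds come at that point, counted in bond order? The two forming bonds have made 22% of their change in bond order at the transition state, on average: by that measure (under 40% early, over 60% late) it is early; where it lies on the way, in per cent of the stretch, is another measure. And how high does that saddle point stand? The calculation finds a barrier of 6.2 kcal/mol in electronic energy above the complex of the two partners at B3LYP-D3(BJ)/def2-SVP in the gas phase. Beside it stands a barrier of 7.0 kcal/mol in electronic energy above the complex of the two partners at ωB97M-V/def2-TZVP//B3LYP-D3(BJ)/def2-SVP in the gas phase.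

What do the atoms themselves show: how long are C6-C2 and C4-N8, and what order do they carry? 52% into the stretch of the path in which the bonds change, the electronic energy at B3LYP-D3(BJ)/def2-SVP in the gas phase stands at 3.4 kcal/mol above the complex of the two partners; C6-C2 is 2.08 Å long (bond order 0.43), C4-N8 is 2.16 Å long (0.41). And what do C6-C2 and C4-N8 carry further along? 97% into that stretch the energy stands at -44.9 kcal/mol; C6-C2 is 1.61 Å long (bond order 0.95), C4-N8 is 1.54 Å long (0.96).

The path goes on beyond the point at 97% of that stretch: the energy there is still 11.2 kcal/mol above the minimum at the product end of the path. The calculation gives a -56.1 kcal/mol reaction energy in electronic energy between the minima at the two ends of the path at B3LYP-D3(BJ)/def2-SVP in the gas phase.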